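`O=[C:7]=[CH2:3].CO[C:2](OC)=[CH2:4]>>CO[C:2]1(OC)[CH2:3][C:7](=O)[CH2:4]1` joins a ketene to an alkene whose inner carbon bears two methoxy groups, and the product is a four-membered ring with a carbonyl group opposite the dimethoxy carbon. The bonds C3-C2 and C7-C4 form. Which has come furthest at the transition state: the bond from the carbonyl carbon of the ketene to the methylene end of the alkene, or the bond from the methylene end of the ketene to the dimethoxy carbon?

As for the two molecules, partner A is `[CH2:3]=[C:7]=O`, which bears C3 and C7, and partner B is `[CH2:4]=[C:2](OC)OC`, which bears C2 and C4. In the calculation at the reactant end of the path the two partners lie side by side in one complex.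

Reactant end of the path, transition state, product end: in that order, the Wiberg orders (IAO basis, at B3LYP-D3(BJ)/def2-SVP) of the bonds that change: C3-C2 0.00, 0.24, 0.94; C7-C4 0.00, 0.80, 0.96; C3-C7 1.75, 1.37, 0.96; C4-C2 1.77, 1.07, 0.95. Of the bonds that form or break, C7-C4, which forms, has come furthest at the transition state, 84% of its change in bond order, and C3-C2, which forms, least, 26%. C7 is the central carbon of the ketene, held between the oxygen and a methylene group, and C4 is the unsubstituted methylene carbon of the alkene; C3 is the methylene carbon of the ketene and C2 the carbon that bears both methoxy groups. Over the bonds that form or break (C3-C2 and C7-C4), and not over those that only change their order, the synchronicity at the transition state comes to 0.47; at 1 all of them would have gone through the same share of their change in bond order. The ketene is drawn with two cumulated double bonds at one carbon, the alkene with one double bond between its methylene group and the dimethoxy carbon, and to reach its shape at the transition state partner A needs 39.6 kcal/mol of electronic energy and partner B 20.0 kcal/mol at B3LYP-D3(BJ)/def2-SVP in the gas phase: the larger part of the distortion is partner A's. Against this cost the calculation sets an electronic interaction energy of -48.4 kcal/mol between the two distorted partners at the transition state at B3LYP-D3(BJ)/def2-SVP in the gas phase.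

Again reactant end, transition state, product end of the path: the labelled atoms' IAO charges, at B3LYP-D3(BJ)/def2-SVP, in e: C3 -0.54, -0.51, -0.36; C7 0.44, 0.32, 0.39; C4 -0.45, -0.35, -0.34; C2 0.38, 0.48, 0.40. On the ketene's side, among the labelled atoms C7 has become more negative by 0.12 e on the way to the transition state, more than any other. This carbon keeps its double bond to oxygen in the drawn product, where it is the carbonyl carbon of the ring, flanked by two methylene groups. Reactant end of the path, transition state, product end: in that order, the sum of the Wiberg orders of the changing bonds that end at one atom: C7 (C7-C4 and C3-C7): 1.75, 2.17, 1.92, the transition state's the highest of the three. For the closure of the ring from ketene and dimethoxy alkene the computed path has a 15.8 kcal/mol barrier in electronic energy above the separated molecules at ωB97M-V/def2-TZVP//B3LYP-D3(BJ)/def2-SVP in the gas phase.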